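`C[C:7](=[CH2:4])[N-:3][N+:6]#[C:9]c1cccc(F)c1>>C[C:7]1=[N:3][N:6]=[C:9](c2cccc(F)c2)[CH2:4]1`

`C[Si](C)(C)C[C:9]#[N+:6][N-:3][C:7](C)=[CH2:4]>>C[Si](C)(C)C[C:9]1=[N:6][N:3]=[C:7](C)[CH2:4]1`

As drawn, from left to right, either reaction is a 1,5-electrocyclisation of an N-vinyl nitrile imine.

The single change between the two structures is the group on C9: a 3-fluorophenyl ring in the 3-fluorophenyl member, a (trimethylsilyl)methyl group in the (trimethylsilyl)methyl member. Everything else in the drawings is shared, so one account covers both reactions. Each reactant is an open chain running C4, C7, N3, N6, C9, with a methyl branch at C7. The methylene end C4 is double-bonded to C7, C7 is bonded to N3, which carries the formal negative charge, N3 is bonded to N6, which carries the formal positive charge, and N6 is triple-bonded to C9. One new bond forms, C9-C4, between the two ends of that chain, and no bond breaks as drawn. C7-C4 drops to a single bond and N3-C7 rises to a double bond, while C9-N6 is drawn triple in the reactant and double in the product. The changed group is attached directly to C9, one of the two atoms of the new bond. In the 3-fluorophenyl member a ring carbon is bonded to C9, with the fluorine meta to it; in the (trimethylsilyl)methyl member a methylene carbon is bonded to C9, and the silicon with its three methyl groups stands on that carbon. Each product is a neutral five-membered ring with two neighbouring nitrogen atoms. In that ring C4 is a methylene group between C7, which keeps the methyl group, and C9, which keeps the varied group.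

Both members' barriers are counted from the reactant at its lowest located minimum; the geometries come from B3LYP-D3(BJ)/def2-SVP for both kinds of energy, the harmonic frequencies from the same level; at 1.0 kcal/mol or less a gap counts as too close to call; the numbers compared are barriers at B3LYP-D3(BJ)/def2-SVP in the gas phase; 298.15 K and 1 atm, ideal gas, are the conditions of the free energies.

In electronic energy the calculation gives 17.2 kcal/mol for the 3-fluorophenyl member and 16.9 kcal/mol for the (trimethylsilyl)methyl member; the gap, 0.3 kcal/mol, is too close to call.

In free energy, the 3-fluorophenyl member has a barrier of 17.9 kcal/mol and the (trimethylsilyl)methyl member one of 16.8 kcal/mol; the (trimethylsilyl)methyl member's is the lower by 1.1 kcal/mol.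

Going from electronic energy to free energy, the barrier of the 3-fluorophenyl member moves by +0.7 kcal/mol, that of the (trimethylsilyl)methyl member by -0.1 kcal/mol; with its sign, as the (trimethylsilyl)methyl member's barrier less the 3-fluorophenyl member's, the gap reads -0.3 kcal/mol and then -1.1 kcal/mol: a move of 0.8 kcal/mol.

Taking the counted pairs of the class together, 86 pairs of 59 reactions, barriers move by 0.7 kcal/mol in the median, gaps by 0.4 kcal/mol, each taken without its sign; in eight of ten pairs the gap moves by 0.6 kcal/mol at most; where the gap is called in electronic energy, in 41 pairs, the order holds in free energy in 30, turns in none and is too close to call in 11; this pair is among those counted.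

Should a further pair of this class come up, the gap in electronic energy stands for the gap in free energy, give or take 0.6 kcal/mol in eight cases of ten; a single barrier moves further, though by less than twice as much: 0.7 kcal/mol in the median against 0.4 kcal/mol; what is counted is how the change of the kind of energy carries through a pair, not the error of the harmonic treatment.

With 0.8 kcal/mol, the move of this pair's gap lies beyond the 0.6 kcal/mol that eight of ten keep; the order of the two is too close to call in electronic energy and called in free energy, with the (trimethylsilyl)methyl member the lower.

How often such an estimate holds was counted on some computed cases of the class; for further cases it may hold less often.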